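Look at what the drawings give you. The diene `[CH2:7]=[CH:8]/[CH:2]=[CH:9]/F` carries a fluorine on C9, and its other end, C7, is a methylene end. Two partners meet it: `O=C/[CH:6]=[CH:1]/Cl` in the chloro member and `O=C/[CH:6]=[CH:1]/C(F)(F)F` in the trifluoromethyl member. Both have an aldehyde group on C6. What differs? Only the group on C1. The new bonds are C7-C6 and C9-C1, and the ring that closes in the product has six atoms. The varied group stands on an atom that gains a bond.

What would you guess from that alone? The forecaster reasoned that the trifluoromethyl group would pull density from the alkene by induction alone. It thought chlorine would withdraw too but push some density back through its lone pairs. The forecaster assumed that the fluorine would deactivate the diene somewhat, and that the reaction would be sensitive to how electron-poor the partner was. The forecaster expected a penalty from the size of the trifluoromethyl group near the fluorine on C9, and it thought that penalty would eat into the advantage without cancelling it. Which member, then? The forecaster concluded that the trifluoromethyl member would have the lower barrier, and it guessed a figure for the gap.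

Unless something else is named, an energy here is an electronic energy at ωB97M-V/def2-TZVP on geometries from B3LYP-D3(BJ)/def2-SVP in the gas phase, and a barrier is counted from the separated molecules. The blind forecast that the trifluoromethyl member would have the lower barrier holds: the barrier in electronic energy above the separated molecules at ωB97M-V/def2-TZVP//B3LYP-D3(BJ)/def2-SVP in the gas phase for the chloro member, 18.5 kcal/mol, is higher than that for the trifluoromethyl member, 15.5 kcal/mol. As for the size of the difference, the blind forecast of 2.0 kcal/mol for the gap by which the trifluoromethyl member would lie below the other, both barriers taken in electronic energy above the separated molecules at ωB97M-V/def2-TZVP//B3LYP-D3(BJ)/def2-SVP in the gas phase, came out 1.0 kcal/mol too small, which counts as a hit. Read across the pair, the barrier in electronic energy above the separated molecules at ωB97M-V/def2-TZVP//B3LYP-D3(BJ)/def2-SVP in the gas phase of the chloro member lies 3.0 kcal/mol above that of the trifluoromethyl member.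

Now turn to the transition states, one member beside the other. By bond order is meant the Wiberg bond order in the IAO basis, by charge the IAO charge, at B3LYP-D3(BJ)/def2-SVP. Where should you look? At C1, the atom that carries the group. The charge on C1 at the transition state of the trifluoromethyl member, -0.17 e, is more negative than that at the transition state of the chloro member, -0.12 e.

And the two new bonds, C7-C6 and C9-C1, along with the other reacting carbons? The two members are about the same in the mean share of their change in bond order that the two forming bonds have made, the charge on C7, the charge on C9, the charge on C6 and the synchronicity, all at the transition state. How far along the path do the two saddle points stand? The transition state is early in both members.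

Where does the step end, once the ring has closed? The reaction energy in electronic energy between the separate, relaxed molecules of the two sides at ωB97M-V/def2-TZVP//B3LYP-D3(BJ)/def2-SVP in the gas phase for the chloro member, -45.8 kcal/mol, is higher than that for the trifluoromethyl member, -47.7 kcal/mol. One last look at the two barriers: the barrier in electronic energy above the separated molecules at B3LYP-D3(BJ)/def2-SVP in the gas phase for the chloro member, 11.9 kcal/mol, is higher than that for the trifluoromethyl member, 7.8 kcal/mol.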